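Trust nothing but the structures, and begin with them: `Clc1cccc([C:9]2=[CH:7][C@@H:5]3O[C@H:6]2[CH:2]=[CH:8]3)c1>>Clc1cccc(-[c:9]2[cH:7][cH:5]o[cH:6]2)c1.[CH:8]#[CH:2]`.

Read the left side atom by atom. C9 carries the chlorophenyl ring and is doubly bonded to C7, which carries one hydrogen. C5 and C6 are the two bridgehead carbons; each carries one hydrogen, and the bridging oxygen joins them. C6 is bonded to C9 and C5 to C7, so the alkene with the ring on it spans the bridgeheads on one side. On the other side C2 and C8 are doubly bonded to each other and carry one hydrogen apiece, with C2 on C6 and C8 on C5. C9, the atom with the ring, is a neighbour of C6 and is separated from C5 by C7.

Two bonds break as drawn, C5-C8 and C6-C2, and the drawing shows none forming. The bridging oxygen stays bonded to C5 and C6 on both sides of the arrow. The right side holds the furan, with the chlorophenyl ring on C9, and the alkyne made of C2 and C8. The furan ring has five atoms, the oxygen among them.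

The step drawn here, read from left to right, is a retro-Diels-Alder loss of an alkyne from a 7-oxanorbornadiene to a furan.

Energies and distances have to come from the calculation. Its terms need stating. Barriers are counted from the minimum at the reactant end of the path; unless something else is named they are given in electronic energy, in the gas phase, at B3LYP-D3(BJ)/def2-SVP. Bond orders are Wiberg bond orders in the IAO basis and charges are IAO charges.

Start with the two bonds that must go. How long are C5-C8 and C6-C2 at the opening of the stretch in which they change, and what energy stands there? 3% into the stretch of the path in which the bonds change, the electronic energy at B3LYP-D3(BJ)/def2-SVP in the gas phase stands at 5.9 kcal/mol above the minimum at the reactant end of the path; C5-C8 is 1.71 Å long (bond order 0.89), C6-C2 is 1.62 Å long (0.92).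

How high is the barrier over C5-C8 and C6-C2? The calculation finds a 36.9 kcal/mol barrier in electronic energy above the minimum at the reactant end of the path at B3LYP-D3(BJ)/def2-SVP in the gas phase. Beside it stands a 41.7 kcal/mol barrier in electronic energy above the minimum at the reactant end of the path at ωB97M-V/def2-TZVP//B3LYP-D3(BJ)/def2-SVP in the gas phase.

Where on the path does that barrier stand? The transition state lies at 52% of the stretch of the path in which the bonds change, and judged by how far the bond changes have come, the transition state is central. Along the path the bonds change in one stage.

And what remains of C5-C8 and C6-C2 at that place? 52% into the stretch of the path in which the bonds change, the electronic energy at B3LYP-D3(BJ)/def2-SVP in the gas phase stands at 36.9 kcal/mol above the minimum at the reactant end of the path; C5-C8 is 2.23 Å long (bond order 0.36), C6-C2 is 2.10 Å long (0.42). At 52% of that stretch the path is not yet at its end: the energy there lies 25.5 kcal/mol above the minimum at the product end of the path. Next comes a reaction energy in electronic energy between the minima at the two ends of the path at B3LYP-D3(BJ)/def2-SVP in the gas phase that comes to 11.4 kcal/mol.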